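The question is how high the barrier of the step `CO[C:4](/[CH:3]=[N:6]/C)=[N+:1]=[N-:7]>>CO[c:4]1[cH:3][n:6](C)[n:7][n:1]1` stands and what its transition state looks like. The forecaster pictured the imine nitrogen N6 swinging its lone pair onto the terminal diazo nitrogen N7 to close a ring. The step drawn here, read from left to right, is a ring closure of an alpha-diazoimine to a 1,2,3-triazole.

As drawn, the open chain `C/[N:6]=[CH:3]/[C:4](=[N+:1]=[N-:7])OC` runs from N6 through C3, C4 and N1 to N7. The methyl group stands on N6 and the methoxy group on C4. The product `CO[c:4]1[cH:3][n:6](C)[n:7][n:1]1` has a five-membered ring. N6-N7 is the one bond drawn as new.

The forecaster reasoned that the ring should be far more stable than the open chain. It concluded that the step should be strongly downhill and that the transition state should come early. The forecaster thought the methoxy group on C4 would slow the closure somewhat by pushing charge toward N7. The forecaster argued that N6 should still be a reasonably good nucleophile. It reasoned that the imine as drawn should need no costly isomerization. The forecaster expected the closure to run readily, and it judged that the cost should come from some lost conjugation and from pyramidalization at N6. It expected the new bond to be still long at the top of the barrier, since only a small fraction of the bond order should be in place there.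

Now the energies. Unless something else is named, an energy here is an electronic energy with zero-point energy at ωB97M-V/def2-TZVP on geometries from B3LYP-D3(BJ)/def2-SVP in the gas phase, and a barrier is counted from the minimum at the reactant end of the path. For the step as a whole, the calculation gives a reaction energy of -34.0 kcal/mol in electronic energy with zero-point energy between the minima at the two ends of the path at ωB97M-V/def2-TZVP//B3LYP-D3(BJ)/def2-SVP in the gas phase. The path itself comes next. The path runs in one stage. The saddle point has a single imaginary frequency of 172i cm-1.

The surroundings come first in the question of height. Going from the gas phase to the SMD (solvation model based on density) continuum model of acetonitrile at B3LYP-D3(BJ)/def2-SVP, in electronic energy, moves the barrier, counted from the reactant at its lowest located minimum, by 0.6 kcal/mol, which counts as about the same. Going from the gas phase to the SMD (solvation model based on density) continuum model of toluene at B3LYP-D3(BJ)/def2-SVP, in electronic energy, moves the barrier, counted from the reactant at its lowest located minimum, by 0.6 kcal/mol, which counts as about the same. Then the comparison of methods. The barrier in electronic energy with zero-point energy above the minimum at the reactant end of the path in the gas phase, always with the saddle point and the minima on both sides as optimised at B3LYP-D3(BJ)/def2-SVP, comes to 5.9 kcal/mol at B3LYP-D3(BJ)/def2-SVP, 5.8 kcal/mol at B3LYP-D3(BJ)/6-31G(d), 7.1 kcal/mol at B3LYP-D3(BJ)/def2-TZVP, 6.9 kcal/mol at ωB97X-D/def2-SVP and 7.7 kcal/mol at ωB97M-V/def2-TZVP. The blind forecast of 12.0 kcal/mol for the barrier in electronic energy with zero-point energy above the minimum at the reactant end of the path at ωB97M-V/def2-TZVP//B3LYP-D3(BJ)/def2-SVP in the gas phase lies 4.3 kcal/mol over the calculated value.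

Now the new bond. In the closed ring the calculation has N6-N7 measuring 1.33 Å at the product end of the path. The optimised saddle point shows N6-N7 measuring 2.39 Å at the transition state. The forecast of 2.05 Å for N6-N7 is 0.34 Å shorter than the calculated value.

The remaining question is how far each bond has come. By bond order is meant the Wiberg bond order in the IAO basis, by charge the IAO charge, at B3LYP-D3(BJ)/def2-SVP. Of the bonds that change, the saddle point shows N6-N7 with a bond order of 0.27 at the transition state and C3-C4 with a bond order of 1.15. It also shows N6-C3 with a bond order of 1.74 and N1-N7 with a bond order of 2.20. N6-N7 stands at 16% of its change in bond order. As for the place of the saddle point along the path, the blind forecast that the transition state would be early holds: this is an early transition state.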